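In the drawing of `[H]/N=[C:9](\C)[C:5](C)(C)[C-:3]=[NH2+:8]>>[H]/N=[C:9](\C)[C:3]([NH2:8])=[C:5](C)C`, two methyl groups sit on C5 and one methyl group on C9, and C9 also carries the imine nitrogen with its hydrogen. In this step, as in every member of its class, a carbon-carbon bond forms, a carbon-carbon bond breaks, a carbon-carbon single bond becomes a double bond and a carbon-nitrogen double bond becomes a single bond; the members are steps that start from one molecule, all from a public data set and recomputed here. Membership goes by the changing bonds and by which of them share an atom, not by what else the molecule bears; the largest member has 10 non-hydrogen atoms. The reactant `[H]/N=[C:9](\C)[C:5](C)(C)[C-:3]=[NH2+:8]` is an open chain with a nitrogen at each end. C5 is a quaternary carbon: its four bonds go to the two methyl groups, to C9 and to C3. C3 bears no hydrogen and has two neighbours, C5 and N8, and it is joined to N8 by a double bond. The drawing puts a formal negative charge on C3 and a formal positive charge on N8, and N8 carries two hydrogens. In the step C9, with its methyl group and its imine nitrogen, shifts from C5 to C3: C9-C5 breaks and C3-C9 forms. C3-N8 drops to a single bond and C3-C5 rises to a double bond. At the saddle point C3, C5 and C9 form a ring of three atoms, with N8 outside it. The product `[H]/N=[C:9](\C)[C:3]([NH2:8])=[C:5](C)C` is neutral at every atom as drawn. C3 now bears an amino group, the carbon C9 and a double bond to C5, and C5 bears the two methyl groups and that new double bond. Barriers from the minimum at the reactant end of the path, in electronic energy, in the gas phase, on geometries optimised at B3LYP-D3(BJ)/def2-SVP. +0.6 kcal/mol: by so much this step's barrier moves from B3LYP/def2-SVP, 26.7 kcal/mol, to B3LYP-D3(BJ)/def2-SVP, 27.3 kcal/mol. The class's own record, 137 steps computed alike: a median move of +0.2 kcal/mol, eight of ten from -0.4 kcal/mol to +0.6 kcal/mol: this step lies at the upper edge of that span. The class's median move is small, +0.2 kcal/mol, so it is the allowance that counts; for a next step of this class computed alike, add the class's median to its barrier at B3LYP/def2-SVP and allow 0.6 kcal/mol either way for the barrier at B3LYP-D3(BJ)/def2-SVP: in the class itself that held for eight of ten or more of the steps. On this step itself the barrier at B3LYP/def2-SVP lies 0.6 kcal/mol from the one at B3LYP-D3(BJ)/def2-SVP; the median added brings it to 26.9 kcal/mol, 0.4 kcal/mol away: within the allowance. The 137 steps counted include this step.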